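`CCC[C:5]#[N+:8][N-:7]/[C:1](C)=[N:6]/C1CC1`

A: The two reactions differ in one group: on C5 the propyl member carries a propyl group, and the cyclopropyl member carries a cyclopropyl group. The methyl group on C1 and the cyclopropyl group on N6 are common to both. The propyl member is `CCC[C:5]#[N+:8][N-:7]/[C:1](C)=[N:6]/C1CC1>>CCC[c:5]1[n:8][n:7][c:1](C)[n:6]1C1CC1`, and the cyclopropyl member is `C/[C:1](=[N:6]\C1CC1)[N-:7][N+:8]#[C:5]C1CC1>>C[c:1]1[n:6](C2CC2)[c:5](C2CC2)[n:8][n:7]1`.

B: Where does the varied group sit relative to the reacting atoms?

A: On a reacting atom. In the open chain, C5 is triply bonded to N8, which bears the formal positive charge. N7 bears the formal negative charge, and C1 is doubly bonded to N6. The bond that forms is C5-N6, and it closes the ring. The product carries a five-membered ring with three nitrogen atoms.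

B: Then what is open? Does a change on C5 alter the barrier? Does it alter how far C5-N6 has come at the transition state? And does it alter the energy at the end of the step?

A: Start with the energy convention: here the level is ωB97M-V/def2-TZVP//B3LYP-D3(BJ)/def2-SVP in the gas phase, energies are told in electronic energy and a barrier is measured from the reactant at its lowest located minimum, save where something else is named. For the barrier, from the cyclopropyl member to the propyl member the barrier in electronic energy above the reactant at its lowest located minimum at ωB97M-V/def2-TZVP//B3LYP-D3(BJ)/def2-SVP in the gas phase goes up by 1.8 kcal/mol, from 2.8 kcal/mol to 4.6 kcal/mol.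

B: Now the transition states. The group stands on C5, and the bond to ask about is C5-N6. How far has it come in each member?

A: For the terms, bond orders are Wiberg bond orders in the IAO basis, at B3LYP-D3(BJ)/def2-SVP. At the two saddle points, the share of its change in bond order that C5-N6 has made at the transition state of the cyclopropyl member, 11%, and that at the transition state of the propyl member, 12%, are about the same.

B: And where on the path do the two saddle points lie?

A: The calculation places them clearly: the transition state is early in both members.

B: Where does each step end, once the ring has closed?

A: Compare the two products with their reactants: the reaction energy in electronic energy between the reactant and the product, each at its lowest located minimum at ωB97M-V/def2-TZVP//B3LYP-D3(BJ)/def2-SVP in the gas phase for the cyclopropyl member, -63.2 kcal/mol, is lower than that for the propyl member, -61.0 kcal/mol.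

B: And the two barriers at the level of the geometries?

A: There, the barrier in electronic energy above the reactant at its lowest located minimum at B3LYP-D3(BJ)/def2-SVP in the gas phase for the propyl member, 6.2 kcal/mol, is higher than that for the cyclopropyl member, 4.5 kcal/mol.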